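How does this azide add to this alkene, bond by bond, and what barrier comes with the step?

Begin with the groups on the reacting atoms in the reaction as drawn: `C[Si](C)(C)[N:1]=[N+:2]=[N-:5].CC(=O)O[CH:3]=[CH2:6]>>CC(=O)O[C@@H:3]1[N:5]=[N:2][N:1]([Si](C)(C)C)[CH2:6]1`. The step drawn here, read from left to right, is a 1,3-dipolar cycloaddition of an azide to an alkene.

The azide is trimethylsilyl azide, a chain of three nitrogens. N1, one end of the chain, bears the silicon atom, and silicon carries three methyl groups. N2 stands in the middle of the chain with a formal positive charge and has no other neighbour. N5, the other end, has a formal negative charge and no substituent. The alkene is vinyl acetate, and its double bond joins C3 and C6. C3 bears one hydrogen and the oxygen of the acetate group. The carbonyl group of that acetate lies one bond beyond this oxygen, and none of its bonds changes. C6 is a methylene end with two hydrogens and no other substituent.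

Now the bonds. Two bonds form, and each joins an end of the azide chain to a carbon of the alkene. N1-C6 forms between the silylated nitrogen and the methylene end. N5-C3 forms between the unsubstituted nitrogen and the carbon with the acetate group. C6-C3 drops to a single bond, and N1-N2 drops to a single bond. N2-N5 is drawn double on both sides of the arrow. At the saddle point the reacting atoms form a ring of five atoms.

The product holds a new ring of five atoms, closed by the two new bonds. Its formal charges are gone, N1 now bears silicon, N2 and C6, and C3 bears hydrogen, the acetate oxygen, N5 and C6.

Geometries from B3LYP-D3(BJ)/def2-SVP; on them electronic energies in the gas phase, barriers from the separated molecules. 17.3 kcal/mol at B3LYP-D3(BJ)/def2-SVP, 22.9 kcal/mol at B3LYP-D3(BJ)/def2-TZVP: this step's barrier moves by +5.6 kcal/mol between the two. In its class, 443 steps computed alike, the same change comes to +4.2 kcal/mol in the median and to between +3.4 kcal/mol and +5.3 kcal/mol in eight of ten: this step lies over the upper end of that span. Add the class's median to a barrier at B3LYP-D3(BJ)/def2-SVP: in eight of ten or more of these steps the sum lay within 1.1 kcal/mol of the barrier at B3LYP-D3(BJ)/def2-TZVP; on a next step of the class allow for as much. For this step the sum did not come within the allowance: 21.5 kcal/mol, 1.4 kcal/mol from its barrier at B3LYP-D3(BJ)/def2-TZVP.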